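What can be read off the drawings before any number is asked for? One partner is `o1[cH:3][cH:7][cH:6][cH:5]1`, a ring of five atoms with one oxygen, in which C3 and C5 sit next to that oxygen and C7 and C6 lie between them on the other side. The second partner is `C[C:1]([N+](=O)[O-])=[CH2:9]`, an alkene. Its carbon C1 bears a methyl group and a nitro group. Its carbon C9 is a plain methylene end.

Which bonds have to change? C3-C9 forms and C5-C1 forms. In the drawn product C7-C6 rises to a double bond, while C3-C7 drops to a single bond, C6-C5 drops to a single bond and C9-C1 drops to a single bond. The whole change reads `o1[cH:3][cH:7][cH:6][cH:5]1.C[C:1]([N+](=O)[O-])=[CH2:9]>>C[C@:1]1([N+](=O)[O-])[C@H:5]2O[C@H:3]([CH:7]=[CH:6]2)[CH2:9]1`. The reacting atoms make a ring of six atoms at the transition state.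

Where is the fork? The changing bonds carry identical labels on both routes. One route goes by the name exo and ends in `C[C@@:1]1([N+](=O)[O-])[CH2:9][C@H:3]2[CH:7]=[CH:6][C@@H:5]1O2`. The other goes by the name endo and ends in `C[C@@:1]1([N+](=O)[O-])[CH2:9][C@@H:3]2[CH:7]=[CH:6][C@H:5]1O2`. The two products differ in the configuration at the bridgehead carbons C3 and C5 relative to C1.

What would one say from the structures alone? The forecaster reasoned that the nitro group should lend the endo approach some extra stabilisation. The forecaster argued that this help would be weakened, because C1 carries two groups and one of them would take the endo position whichever way the partners meet. It reasoned further that the nitro group would twist out of conjugation and that the nitro-bearing carbon would stay distant from the other partner at the transition state. The forecaster judged that the two barriers would be about the same, with a gap that should be slight.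

A sceptic first wants the convention: the level is ωB97M-V/def2-TZVP//B3LYP-D3(BJ)/def2-SVP in the gas phase and the energies are given in electronic energy, unless something else is named; a barrier is counted from the separated molecules. On the two heights: the blind forecast that the two barriers would come out about the same does not hold: the barrier in electronic energy above the separated molecules at ωB97M-V/def2-TZVP//B3LYP-D3(BJ)/def2-SVP in the gas phase on the exo path, 19.4 kcal/mol, is higher than that on the endo path, 18.0 kcal/mol. As for the distance between them, the blind forecast of 0.6 kcal/mol for the gap between the two barriers in electronic energy above the separated molecules at ωB97M-V/def2-TZVP//B3LYP-D3(BJ)/def2-SVP in the gas phase came out 0.8 kcal/mol too small.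

What is the verdict from the common zero? In the calculation, the barrier in electronic energy above the separated molecules at ωB97M-V/def2-TZVP//B3LYP-D3(BJ)/def2-SVP in the gas phase of the endo path lies 1.4 kcal/mol below that of the exo path. By these electronic energies the endo path is favoured over the exo path, of the paths computed.

What do the product sides look like? Here the reaction energy in electronic energy between the separate, relaxed molecules of the two sides at ωB97M-V/def2-TZVP//B3LYP-D3(BJ)/def2-SVP in the gas phase on the exo path, -14.7 kcal/mol, is higher than that on the endo path, -16.1 kcal/mol.

What sets the two transition states apart? This question needs a definition: bond orders are Wiberg bond orders in the IAO basis and charges are IAO charges, at B3LYP-D3(BJ)/def2-SVP. Where do the saddle points lie along the way? For that, the transition state is central in both paths. Which of the two new bonds has come further? On one route C3-C9 is further along than C5-C1 at the exo transition state, and on the other C3-C9 is further along than C5-C1 at the endo transition state. How evenly do the bonds change? The optimised structures show that the synchronicity at the endo transition state, 0.62, is smaller than that at the exo transition state, 0.70. What is left that the routes share? By the computed bond orders and charges, the two paths are about the same in the mean share of their change in bond order that the two forming bonds have made, the charge on C3, the charge on C5, the charge on C9 and the charge on C1, all at the transition state.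

One question remains: how does the comparison look at the level of the geometries themselves? There the barrier in electronic energy above the separated molecules at B3LYP-D3(BJ)/def2-SVP in the gas phase on the endo path, 13.0 kcal/mol, is lower than that on the exo path, 15.2 kcal/mol.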